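The forecaster could see two drawn structures and the list of bonds that change. It could see no energy, no distance and no optimised geometry. The starting material is `N#CC/C(O)=N/N` and the product is `C=C(O)N(N)C#N`; with labels on the reacting atoms the step reads `N#[C:5][CH2:7]/[C:3](O)=[N:2]/N>>N#[C:5][N:2](N)[C:3](O)=[CH2:7]`.

What the drawings say is plain enough. The cyano carbon C5 sits on the methylene carbon C7. C7 is attached to C3, which carries the hydroxyl group and is double-bonded to N2, and N2 carries the amino group. In the product the cyano group stands on N2. The N2-C5 bond forms and the C7-C5 bond breaks. C7-C3 rises to a double bond, and C3-N2 drops to a single bond. The reacting atoms C5, C7, C3 and N2 make a ring of four atoms at the transition state.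

From this the forecaster reasoned that the cyano carbon would bridge the two ends of the three-atom unit as it moves across. It thought the cyano group should migrate readily, because its own pi system could touch both ends at once. Against that, the forecaster argued that the small ring would be costly and that the carbon-carbon bond to be cut would be hard to give up. It also expected help from the hydroxyl group on C3 and from the amino group on N2. The forecaster concluded that the barrier should lie above those of simple proton transfers or additions, but that it should stay below the cost of pulling the cyano group off altogether.

On geometry, the forecaster expected both partial bonds to be stretched and alike in length. It guessed that the breaking bond would be the longer of the two, since carbon-nitrogen bonds should be shorter by nature and since the nitrogen lone pair should engage C5 soon. The forecaster pictured such a bridged arrangement as symmetric, so that the transition state would sit centrally between the two ends.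

Now to the optimised saddle point, starting with geometry. The path has a single stage. The new bond is found with an N2-C5 distance of 1.48 Å at the transition state, set against an N2-C5 distance of 1.34 Å at the product end of the path. The blind forecast of 2.00 Å for N2-C5 at the transition state is 0.52 Å longer than the calculated value. The old bond starts from a C7-C5 distance of 1.46 Å at the reactant end of the path and shows a C7-C5 distance of 1.91 Å at the transition state. For this bond, the forecast of 2.10 Å for C7-C5 is 0.19 Å longer than the calculated value.

The saddle point has a single imaginary frequency of 518i cm-1. Within that motion, C7-C5 makes up 86% of the stretching of the two forming and breaking bonds in the imaginary mode, and N2-C5 makes up 14% of the stretching of the two forming and breaking bonds in the imaginary mode.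

Lengths tell one part of how much bonding is in place, and bond orders tell another. A word on definitions: bond orders are Wiberg bond orders in the IAO basis and charges are IAO charges, at B3LYP-D3(BJ)/def2-SVP. The structure has N2-C5 with a bond order of 0.85 at the transition state and C7-C5 with a bond order of 0.52. The two bonds of the backbone appear as C7-C3 with a bond order of 1.15 and C3-N2 with a bond order of 1.38. In terms of progress, N2-C5 has made 72% of its change in bond order, while C7-C5 has made 51% of its change in bond order. Over both, on average the two forming and breaking bonds stand at 62% of their change in bond order. Where does that put the saddle point along the path? The blind forecast that the transition state would be central does not hold: this is a late transition state.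

The charges can be followed atom by atom. N2 goes from a charge of -0.31 e on N2 at the reactant end of the path to a charge of -0.06 e on N2 at the transition state. C7 goes from a charge of -0.29 e on C7 at the reactant end of the path to a charge of -0.44 e on C7 at the transition state. The migrating carbon carries a charge of 0.14 e on C5 at the reactant end of the path and a charge of 0.12 e on C5 at the transition state.

That leaves the energies, and the convention comes with them: barriers are counted from the minimum at the reactant end of the path; unless something else is named they are given in electronic energy, in the gas phase, at M06-2X/def2-TZVP//B3LYP-D3(BJ)/def2-SVP. The product side is reached with a reaction energy in electronic energy between the minima at the two ends of the path at M06-2X/def2-TZVP//B3LYP-D3(BJ)/def2-SVP in the gas phase that comes to 20.9 kcal/mol. The geometry method itself yields a 65.5 kcal/mol barrier in electronic energy above the minimum at the reactant end of the path at B3LYP-D3(BJ)/def2-SVP in the gas phase. A second functional on the same structures returns a 69.4 kcal/mol barrier in electronic energy above the minimum at the reactant end of the path at ωB97M-V/def2-TZVP//B3LYP-D3(BJ)/def2-SVP in the gas phase. The reference value for the climb is a 69.2 kcal/mol barrier in electronic energy above the minimum at the reactant end of the path at M06-2X/def2-TZVP//B3LYP-D3(BJ)/def2-SVP in the gas phase. Against this number, the blind forecast of 42.0 kcal/mol for the barrier in electronic energy above the minimum at the reactant end of the path at M06-2X/def2-TZVP//B3LYP-D3(BJ)/def2-SVP in the gas phase lies 27.2 kcal/mol under the calculated value.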